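Which bonds change in the step `C/C(Br)=[C:2]1/[CH2:9][C:5](=O)[O:6]1>>CC(Br)=[C:2]=[O:6].O=[C:5]=[CH2:9]`, and what barrier does the calculation assign to it? The step drawn here, read from left to right, is a [2+2] cycloreversion of a 4-alkylidene beta-lactone to two ketenes. The bonds to be broken are C9-C2 and C5-O6, and both lie in the ring of the reactant `C/C(Br)=[C:2]1/[CH2:9][C:5](=O)[O:6]1`. That ring has four members, taken in turn: C2, C9, C5 and O6. C2 bears no hydrogen; it is joined to C9 and O6 and carries an exocyclic double bond to a carbon that bears a bromine atom and a methyl group. C9 is a methylene group between C2 and C5. C5 is the carbonyl carbon of the lactone, with its carbonyl oxygen outside the ring. O6 is the ring oxygen, and it links C5 to C2. The two bonds that break share no atom, so the ring opens into two fragments with two ring atoms each: C2 with O6, and C9 with C5. No new bond joins atoms that were apart in the reactant. O6-C2 rises to a double bond, and C2 keeps its double bond to the carbon bearing bromine and methyl, which gives `CC(Br)=C=O`. C9-C5 rises to a double bond, and C5 keeps its double bond to the carbonyl oxygen, which gives `[CH2:9]=[C:5]=O`, with C9 as its terminal methylene. The bromine atom and the methyl group stay on their carbon, and none of the bonds at that carbon is among those that break. Counted from the reactant at its lowest located minimum: electronic energies, gas phase, geometries from B3LYP-D3(BJ)/def2-SVP throughout. The barrier of this step: 48.8 kcal/mol at M06-2X/def2-TZVP; 49.2 kcal/mol at ωB97M-V/def2-TZVP; the move, +0.4 kcal/mol. That move has a median of +0.5 kcal/mol in its class (55 steps computed alike) and runs from +0.1 kcal/mol to +1.0 kcal/mol in eight of ten: this step lies inside that span. A small median move, +0.5 kcal/mol: what counts on a next step of this class computed alike is the allowance, 0.5 kcal/mol around the barrier at M06-2X/def2-TZVP with the median added: it held in eight of ten or more of these steps. For this step the sum is 49.3 kcal/mol and the barrier at ωB97M-V/def2-TZVP 49.2 kcal/mol: 0.1 kcal/mol apart, within the allowance; without the median added the miss is 0.4 kcal/mol; this step is itself among the 55 steps counted.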